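`COC(=O)C[N:5]=[N+:9]=[N-:1].CCN(C)[C:6]#[N:4]`

The azide carries its side chain on N5: a methylene group joins that atom to a methyl ester group. N9, in the middle of the azide, bears the formal positive charge, and N1, at the open end, bears the formal negative charge. In the other molecule C6 is joined to N4 by a triple bond, and C6 also carries an amine nitrogen with one ethyl and one methyl group. N4 is the end of the cyano group. The reaction as drawn is `COC(=O)C[N:5]=[N+:9]=[N-:1].CCN(C)[C:6]#[N:4]>>CCN(C)[c:6]1[n:5](CC(=O)OC)[n:9][n:1][n:4]1`.

The step drawn here, read from left to right, is a 1,3-dipolar cycloaddition of an organic azide to a cyano group. Two bonds form, N5-C6 and N1-N4. N5 thus ends up bonded to the methylene group, N9 and C6, and C6 to the amine nitrogen, N4 and N5. The product holds a ring of five atoms, four of them nitrogen and one carbon. The links N5-N9, N9-N1 and C6-N4 stand in that ring as bonds between the same atoms as in the drawn reactants. The ester side chain and the amine nitrogen sit on neighbouring ring atoms.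

The path of this step can now be followed through the calculation. The path runs in one stage. Unless something else is named, barriers are counted from the complex of the two partners and given in electronic energy, in the gas phase, at B3LYP-D3(BJ)/def2-SVP. Charges are IAO charges and bond orders are Wiberg bond orders in the IAO basis.

How far apart do N5 and C6 stand, and N1 and N4, at the opening of the stretch in which the bonds change, and what is the energy there? 1% into the stretch of the path in which the bonds change, the electronic energy at B3LYP-D3(BJ)/def2-SVP in the gas phase stands at 18.4 kcal/mol above the complex of the two partners; N5-C6 is 2.42 Å long (bond order 0.08), N1-N4 is 2.44 Å long (0.06).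

The path from the two partners to the ring crosses a transition state. How high is it? The calculation gives a barrier that comes to 29.8 kcal/mol above the complex of the two partners, in electronic energy at B3LYP-D3(BJ)/def2-SVP in the gas phase. Beside it stands a barrier that comes to 32.9 kcal/mol above the complex of the two partners, in electronic energy at ωB97M-V/def2-TZVP//B3LYP-D3(BJ)/def2-SVP in the gas phase.

Where on the path does that transition state lie? The transition state lies at 40% of the stretch of the path in which the bonds change.

How much of their change in bond order have N5-C6 and N1-N4 made at that transition state? The two forming bonds have made 30% of their change in bond order at the transition state, on average: by that measure (under 40% early, over 60% late) it is early; where it lies on the way, in per cent of the stretch, is another measure.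

How do N5-C6 and N1-N4 stand beyond the transition state? 75% into the stretch of the path in which the bonds change, the electronic energy at B3LYP-D3(BJ)/def2-SVP in the gas phase stands at 7.9 kcal/mol above the complex of the two partners; N5-C6 is 1.61 Å long (bond order 0.87), N1-N4 is 1.68 Å long (0.89). From the point at 75% of that stretch the energy has 31.7 kcal/mol yet to fall to the minimum at the product end of the path. The step carries a -23.8 kcal/mol reaction energy between the minima at the two ends of the path, in electronic energy at B3LYP-D3(BJ)/def2-SVP in the gas phase.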